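`C[N:2](N)/[C:4](N)=[CH:8]\[C:6](=O)O`

Notes to self, straight from the drawing: N2 carries a methyl group and an amino group and is bonded to C4, which holds a second amino group; C4 is double-bonded to C8, and C8 has one hydrogen and the carboxylic acid carbon C6. Written out with labels, one molecule gives two: `C[N:2](N)/[C:4](N)=[CH:8]\[C:6](=O)O>>C[N:2](N)[C:6](=O)O.N[C:4]#[CH:8]`. The class of this step gathers steps that start from one molecule, drawn from a public data set and recomputed alike, in each of which, as here, a carbon-nitrogen bond forms, a carbon-carbon bond breaks, a carbon-nitrogen bond breaks and a carbon-carbon double bond becomes a triple bond. The class takes in which changing bonds share an atom and leaves out all else in a structure; in size the members go up to 10 non-hydrogen atoms. In the reactant, C6 has a carbonyl oxygen and a hydroxyl group beside its link to C8, and N2 bears no hydrogen. The double bond as drawn places N2 and C6 on the same side. In this step, N2 changes partner: N2-C6 forms and N2-C4 breaks. C6-C8 breaks as well, and C4-C8 rises to a triple bond. At the saddle point, N2, C4, C8 and C6 make up a ring of four atoms. Two molecules come out. `C[N:2](N)[C:6](=O)O` is a carbamic acid, with N2 now bearing the acid carbon C6 in place of C4. The alkyne `[CH:8]#[C:4]N` has the amino group on C4 and the hydrogen on C8, at the two ends of the triple bond. Geometries from B3LYP-D3(BJ)/def2-SVP; on them electronic energies in the gas phase, barriers from the minimum at the reactant end of the path. -1.0 kcal/mol: by so much this step's barrier moves from M06-2X/def2-TZVP, 86.0 kcal/mol, to ωB97M-V/def2-TZVP, 85.0 kcal/mol. Of its class 56 steps are computed alike: for them that move has a median of -1.4 kcal/mol, and eight of ten lie between -2.4 kcal/mol and -0.4 kcal/mol: this step lies inside that span. For a next step of this class computed alike: add the class's median to the barrier at M06-2X/def2-TZVP and allow for 1.0 kcal/mol: in eight of ten or more of these steps the sum lay that near the barrier at ωB97M-V/def2-TZVP. Taken as it is, this step's barrier at M06-2X/def2-TZVP misses the one at ωB97M-V/def2-TZVP by 1.0 kcal/mol; the class's median added gives a sum of 84.6 kcal/mol, 0.4 kcal/mol away: within the allowance. This step is one of the 56 steps counted.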